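In the step `C[C@@H:4]1[O:8][CH:5]=[C:2]1[N+](=O)[O-]>>C/[CH:4]=[C:2](\[N+](=O)[O-])[CH:5]=[O:8]`, the bond to be broken is O8-C4. The step drawn here, read from left to right, is a four-electron ring opening of a 2H-oxete. The reactant is a four-membered ring that holds one oxygen atom and a carbon-carbon double bond. Its ring runs from C4 through O8 and C5 to C2 and back to C4, and the double bond joins C2 and C5. C4 carries a methyl group and a hydrogen and is a stereocentre as drawn, C5 carries a hydrogen, and C2 carries a nitro group. The product is an open-chain unsaturated aldehyde, with C5 as the carbonyl carbon and O8 as its oxygen. The ring is gone on the product side. O8-C5 rises to a double bond, C2-C4 rises to a double bond, and C5-C2 drops to a single bond. On the product side, C4 is no stereocentre, and its methyl group stands cis to the nitro group on C2 across C2-C4 as drawn. Reaction energies are differences between the reactant and the product, each at its lowest located minimum; one set of geometries, optimised at B3LYP-D3(BJ)/def2-SVP, serves both levels; all energies are electronic energies in the gas phase. This step's reaction energy is -24.8 kcal/mol at B3LYP-D3(BJ)/def2-SVP and -24.0 kcal/mol at B3LYP-D3(BJ)/def2-TZVP: the reaction energy shifts by +0.8 kcal/mol. Over 319 counted steps of this class, the median shift is -0.9 kcal/mol, with eight of ten between -1.8 kcal/mol and -0.1 kcal/mol; this step is among those counted and lies over that span. For a further step in this class, take 0.9 kcal/mol off its reaction energy at B3LYP-D3(BJ)/def2-SVP to estimate the one at B3LYP-D3(BJ)/def2-TZVP, with a margin of 0.9 kcal/mol, as far as that span reaches from the median; the margin tells how well the one level can stand in for the other in this class, not how accurate either is. Worked on this step, -24.8 kcal/mol less 0.9 kcal/mol makes -25.7 kcal/mol; at B3LYP-D3(BJ)/def2-TZVP the calculation gives -24.0 kcal/mol, a gap of 1.7 kcal/mol, outside the margin.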